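`c1ccc([CH:8]=[N+:7]=[N-:6])cc1.NC(=O)[CH:4]=[CH2:5]`

Five atoms make up the ring in which the bonds change: C8, N7 and N6 from the diazo compound `c1ccc([CH:8]=[N+:7]=[N-:6])cc1`, and C4 and C5 from the acrylamide `NC(=O)[CH:4]=[CH2:5]`. In the diazo partner C8 carries the phenyl group and a hydrogen, N7 is drawn with a positive formal charge and the terminal N6 with a negative one. In the alkene partner C4 bears the amide group and C5 is the methylene end.

The whole reaction is `c1ccc([CH:8]=[N+:7]=[N-:6])cc1.NC(=O)[CH:4]=[CH2:5]>>NC(=O)[C@@H:4]1[N:6]=[N:7][C@@H:8](c2ccccc2)[CH2:5]1`. The product `NC(=O)[C@H:4]1[CH2:5][C@H:8](c2ccccc2)[N:7]=[N:6]1` holds a five-membered ring with a nitrogen-nitrogen double bond. To reach it, C8-C5 forms and N6-C4 forms. As drawn, C8-N7 drops to a single bond, and C5-C4 drops to a single bond as well. The formal charges on the two nitrogen atoms are gone in the product.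

What do the drawings leave open? How many stages does the path have? Where on it does the transition state lie, and how high? How long are the two new bonds there, and at the product end?

The count of stages is taken up at the start, and here the path runs in one stage.

Any word on the state of a bond needs a yardstick. In what comes next, the bond orders are of Wiberg's kind, in the IAO basis and the charges are IAO charges. The heights need a convention too: unless something else is named, an energy here is an electronic energy at B3LYP-D3(BJ)/def2-SVP in the gas phase, and a barrier is counted from the complex of the two partners.

Where is the top of the path? In the calculation, the transition state lies at 38% of the stretch of the path in which the bonds change. By the measure of the bonds themselves, judged by how far the bond changes have come, the transition state is early.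

What is there to look at in the molecule at the top? The two contacts that close the ring, from the phenyl-bearing carbon to the methylene end and from the terminal nitrogen to the amide-bearing carbon. The optimised path shows that at 38% of the stretch of the path in which the bonds change the electronic energy at B3LYP-D3(BJ)/def2-SVP in the gas phase is 14.3 kcal/mol above the complex of the two partners, with C8-C5 at 2.14 Å (bond order 0.39), N6-C4 at 2.36 Å (0.26).

How high is this climb as a barrier? On the surface of the geometry the computed value is a 14.3 kcal/mol barrier in electronic energy above the complex of the two partners at B3LYP-D3(BJ)/def2-SVP in the gas phase. A single-point energy on the same structures gives a 15.3 kcal/mol barrier in electronic energy above the complex of the two partners at ωB97M-V/def2-TZVP//B3LYP-D3(BJ)/def2-SVP in the gas phase.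

At which place does each new bond reach the middle of its change? For the carbon-carbon contact, C8-C5 is half changed at 43% of the stretch of the path in which the bonds change. For the nitrogen-carbon contact, N6-C4 is half changed at 57% of that stretch.

What remains is the product end of the stretch, with the same two distances, their bond orders and the energy against the complex to look at. There, at 99% of the stretch of the path in which the bonds change the electronic energy at B3LYP-D3(BJ)/def2-SVP in the gas phase is 18.4 kcal/mol below the complex of the two partners, with C8-C5 at 1.57 Å (bond order 0.96), N6-C4 at 1.63 Å (0.88).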